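`CC(=O)/[CH:7]=[CH:9]/[CH2:2][SiH:6](C)C>>CC(=O)[C@@H:7]([CH:9]=[CH2:2])[SiH:6](C)C`

`CC(C)(C)/[CH:7]=[CH:9]/[CH2:2][SiH:6](C)C>>CC(C)(C)[C@H:7]([SiH:6](C)C)[CH:9]=[CH2:2]`

Each of the two reactions drawn here, read from left to right, is a 1,3-silyl shift of an allylsilane.

What stays the same in both reactions is the reacting chain. A dimethylsilyl group, its silicon Si6 carrying two methyl groups and one hydrogen, stands on the methylene carbon C2; C2 is joined to C9, and C9 is double-bonded to C7. As drawn, Si6-C7 forms and Si6-C2 breaks in the same step, while C2-C9 rises to a double bond and C9-C7 drops to a single bond. The one group that is changed is the substituent on C7. In the acetyl member it is an acetyl group, attached through its carbonyl carbon; in the tert-butyl member it is a tert-butyl group, attached through its quaternary carbon. C7 is the atom that gains the bond to Si6, so the changed group stands directly on a reacting atom. C7 carries one hydrogen in both reactants and both products. In each product C7 is a saturated carbon bearing that hydrogen, the dimethylsilyl group, the changed group and a vinyl group made up of C9 and the terminal methylene C2. Each product is drawn with one configuration at C7.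

No structure is optimised anew in the solvent model: the geometries are the gas-phase ones; every barrier below is an electronic energy at B3LYP-D3(BJ)/def2-SVP; the zero of both barriers is the reactant at its lowest located minimum; gaps of 1.0 kcal/mol or less are left uncalled.

The acetyl member comes to a barrier of 42.9 kcal/mol in the gas phase, the tert-butyl member to one of 52.1 kcal/mol; the gap is 9.2 kcal/mol, and the lower barrier is the acetyl member's.

In a conductor-like polarizable continuum model of acetonitrile the calculation gives 41.3 kcal/mol for the acetyl member and 51.6 kcal/mol for the tert-butyl member, a gap of 10.3 kcal/mol with the acetyl member as the lower.

From the gas phase to the conductor-like model of acetonitrile the acetyl member's barrier moves by -1.6 kcal/mol and the tert-butyl member's by -0.5 kcal/mol; with its sign, as the tert-butyl member's barrier less the acetyl member's, the gap reads +9.2 kcal/mol and then +10.3 kcal/mol: a move of 1.1 kcal/mol.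

Taking the counted pairs of the class together, 245 pairs of 186 reactions, barriers move by 1.1 kcal/mol in the median, gaps by 0.3 kcal/mol, each taken without its sign; in eight of ten pairs the gap moves by 0.9 kcal/mol at most; of the 158 pairs whose gap is called in the gas phase, the order in the conductor-like model of acetonitrile is the same in 152, the reverse in none and too close to call in 6; the count takes in this pair too.

Should a further pair of this class come up, the gap in the gas phase stands for the gap in the conductor-like model of acetonitrile, give or take 0.9 kcal/mol in eight cases of ten; the barriers themselves move at least twice as far: 1.1 kcal/mol in the median against 0.3 kcal/mol; none of these numbers says how accurate the continuum model is.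

This pair's gap moves by 1.1 kcal/mol, beyond the allowance of 0.9 kcal/mol; the order of the two holds, with the acetyl member the lower in the gas phase as in the conductor-like model of acetonitrile.

How often such an estimate holds was counted on some computed cases of the class; for further cases it may hold less often.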